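`CC(C)C[S@@:7]([S:9][CH3:1])=[O:3]`

Student: Which ring of atoms changes its bonds in this thiosulfinate, and which molecules come out of it?

Tutor: The ring holds five atoms, H1, C1, S9, S7 and O3, and the reaction as drawn is `CC(C)C[S@@:7]([S:9][CH3:1])=[O:3]>>[CH2:1]=[S:9].CC(C)C[S:7][OH:3]`. The step drawn here, read from left to right, is a syn elimination of a thiosulfinate over five centres, giving a thiocarbonyl compound and a sulfenic acid. The left side is one molecule, `[CH3:1][S:9][S@@:7](=[O:3])CC(C)C`. H1 is one of the three hydrogens of a methyl group, with C1 as its carbon. S7 is a stereocentre as drawn and bears an isobutyl group, and O3 stands on it by a double bond. The right side is two molecules. The thiocarbonyl compound is `[CH2:1]=[S:9]`, made of C1 and S9 with their hydrogens. The sulfenic acid is `CC(C)C[S:7][OH:3]`, in which the stereocentre at S7 is gone. The new bond is H1-O3. H1-C1 breaks, and S9-S7 breaks. C1-S9 rises to a double bond, and S7-O3 drops to a single bond.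

The level is B3LYP-D3(BJ)/def2-SVP in the gas phase, for geometries and harmonic frequencies too; in this class one molecule becomes two; a reaction energy here is the product side's energy less the reactant side's, taken between the separate, relaxed molecules of the two sides; free energies are for ideal gases at 298.15 K, each species at 1 atm. This step's reaction energy is 21.5 kcal/mol in electronic energy and 8.1 kcal/mol in free energy: a correction of -13.4 kcal/mol. One molecule ends as two, so vibration has turned into free motion: the entropy term alone comes to -11.3 kcal/mol; the remaining -2.1 kcal/mol of the correction comes from zero-point energy and thermal enthalpy. For the 8,144 computed steps of whatever class in which one molecule becomes two, the largest with 24 non-hydrogen atoms, the middle one of the corrections is -15.1 kcal/mol; four in five stay between -17.1 kcal/mol and -13.3 kcal/mol; without a class to go by, the estimate is the electronic reaction energy less 15.1 kcal/mol, give or take 2.0 kcal/mol. That margin comes from the steps counted, most of which lose a small molecule, and does not hold for every class: many steps that split a molecule take off about 18 kcal/mol. Set apart as this class, 83 counted steps show a median correction of -14.2 kcal/mol, with -15.4 kcal/mol to -13.5 kcal/mol for four in five; the step told here stands over that range. The finer rule puts the reaction energy in free energy of a further step of the class at its electronic reaction energy less 14.2 kcal/mol, margin 1.2 kcal/mol, as far as that range reaches from the median; neither margin says how accurate a reaction energy is at this level: each measures the spread of the correction. Here the rule by the count of molecules yields 6.4 kcal/mol and the calculation 8.1 kcal/mol: a gap of 1.7 kcal/mol, inside that rule's margin of 2.0 kcal/mol. Worked with the class's median, 21.5 kcal/mol less 14.2 kcal/mol comes to 7.3 kcal/mol, 0.8 kcal/mol from the computed 8.1 kcal/mol, inside the class's margin of 1.2 kcal/mol; on this step the class's rule is the closer of the two; a step beyond the end of the class's range that lies nearer the median can still lie inside the class's margin, which is that range's longer side.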